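Which bonds have to be made and broken in `[CH:1]#[CH:7].CC(=O)OCO[BH:8]OCOC(C)=O>>CC(=O)OCO[B:8](OCOC(C)=O)[CH:1]=[CH2:7]`?

As drawn, from left to right, this step is a hydroboration of an alkyne by a free monomeric borane, boron and hydrogen adding to one side over four centres.

Two bonds form, C1-B8 and C7-H8, and one bond breaks, B8-H8. The triple bond C1-C7 of the alkyne becomes a double bond.

Which atoms are the four centres? They are C1, C7, B8 and H8.

What does the alkyne bring to these bonds? The alkyne `[CH:1]#[CH:7]` is acetylene: C1 and C7 each carry one hydrogen of their own and nothing else. The two carbons are identical as drawn, and the labels alone tell them apart.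

What stands at boron? In `CC(=O)OCO[BH:8]OCOC(C)=O`, B8 is three-coordinate: it carries H8 and two oxygen atoms. Those oxygens belong to two identical chains. In each chain, the oxygen on boron is joined to a methylene carbon, that carbon bears a second oxygen, and this second oxygen is the single-bonded oxygen of an acetate ester, whose carbonyl carbon carries a methyl group.

What is new in the product? In `[CH2:7]=[CH:1][B:8](OCOC(C)=O)OCOC(C)=O`, boron bears a vinyl group in place of H8: C1, double-bonded to C7, holds B8 and its own hydrogen, and C7 is now a methylene end holding the former H8 and its own hydrogen.

Counted from the separated molecules: electronic energies, gas phase, geometries from B3LYP-D3(BJ)/def2-SVP throughout.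

27.9 kcal/mol at M06-2X/def2-TZVP, 26.8 kcal/mol at ωB97M-V/def2-TZVP: this step's barrier moves by -1.1 kcal/mol between the two.

Eight of ten of the 67 steps of its class computed alike show a move between -1.3 kcal/mol and -0.2 kcal/mol, with a median of -0.5 kcal/mol: this step lies inside that span.

In the median the class hardly moves, by -0.5 kcal/mol: what matters is the allowance; for a next step computed alike expect the barrier at ωB97M-V/def2-TZVP within 0.8 kcal/mol of its barrier at M06-2X/def2-TZVP plus the class's median: eight of ten or more of the counted steps lay inside.

For this step the sum of 27.9 kcal/mol and the median is 27.4 kcal/mol; the barrier at ωB97M-V/def2-TZVP is 26.8 kcal/mol, 0.6 kcal/mol away, within the allowance; without the median the distance is 1.1 kcal/mol.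

This step is one of the 67 steps counted.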